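Student: When this aldehyde splits off ethene, what does the molecule go through on the way?

Let us begin at the reactant end of the path, with every bond still as drawn. The starting molecule is `CC[CH:3]([CH:6]=[O:5])[CH2:1][CH3:8]`. C3 carries the aldehyde group, made of C6 and O5, and it also carries an ethyl arm made of C1 and C8. H8 is one of the hydrogens on C8. Count around: O5, C6, C3, C1, C8, H8. That is a ring of six atoms once H8 is linked to O5, and it is the ring of the transition state.

The products are the enol `CC/[CH:3]=[CH:6]/[OH:5]` and ethene `[CH2:8]=[CH2:1]`. Reading one side against the other tells us what has to happen. O5-H8 forms. C8-H8 breaks. C3-C1 breaks, and this is what sets the two fragments free of each other. Around these three, C1-C8 rises to a double bond, C3-C6 rises to a double bond, and C6-O5 drops to a single bond. So six bonds change around one ring.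

The drawing leaves several things open. Does the path run in one stage or in several? Where on it does the transition state lie? How high is it? And how do the transfer of the hydrogen and the cleavage of the carbon chain stand to each other at the top?

Before we walk, two conventions. For the energies, barriers are counted from the minimum at the reactant end of the path; unless something else is named they are given in electronic energy, in the gas phase, at B3LYP-D3(BJ)/def2-SVP. For the bonds, bond orders are Wiberg bond orders in the IAO basis and charges are IAO charges.

On the number of stages, the path has a single stage. That leaves us one climb to walk along, and I will stop at two places on it.

At the first stop, look at where H8 stands between its two partners, C8 and O5, and at how wide the gap from C3 to C1 has become. The calculation gives this: 49% into the stretch of the path in which the bonds change, the electronic energy at B3LYP-D3(BJ)/def2-SVP in the gas phase stands at 50.8 kcal/mol above the minimum at the reactant end of the path; O5-H8 is 1.40 Å long (bond order 0.24), C8-H8 is 1.21 Å long (0.65), C3-C1 is 2.19 Å long (0.54).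

Where is the top from there? According to the calculation, the transition state comes at 57% of the stretch of the path in which the bonds change, and judged by how far the bond changes have come, the transition state is central.

Now the question of the three main bonds at that top. For the hydrogen transfer, C8-H8 and O5-H8 are about equally far along at the transition state. For the carbon chain against the hydrogen's old bond, at the transition state, C3-C1 and C8-H8 are about equally far along.

How high is the top? The calculation gives a 55.2 kcal/mol barrier in electronic energy above the minimum at the reactant end of the path at B3LYP-D3(BJ)/def2-SVP in the gas phase. With the energy taken again on the same geometry, it gives a 60.9 kcal/mol barrier in electronic energy above the minimum at the reactant end of the path at ωB97M-V/def2-TZVP//B3LYP-D3(BJ)/def2-SVP in the gas phase.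

For the second stop, go on to the product end of the stretch. Look there at whether the former H8 now belongs to O5, and at what still links the ethene fragment to the enol through C1 and C8. The calculation finds that 99% into the stretch of the path in which the bonds change, the electronic energy at B3LYP-D3(BJ)/def2-SVP in the gas phase stands at 43.0 kcal/mol above the minimum at the reactant end of the path; O5-H8 is 0.97 Å long (bond order 0.79), C8-H8 is 1.98 Å long (0.06), C3-C1 is 2.58 Å long (0.06).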